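`C[C:8]#[C:4]C.c1ccc2c(c1)O[B:7]([Cl:2])O2`

Which bonds, among the atoms C8, C4, B7 and Cl2, have to be made and broken in `C[C:8]#[C:4]C.c1ccc2c(c1)O[B:7]([Cl:2])O2>>C/[C:8](=[C:4](\C)[Cl:2])[B:7]1Oc2ccccc2O1`?

The step drawn here, read from left to right, is a haloboration of an alkyne, boron and the halogen adding to one side over four centres.

What are the two molecules on the left? One is a four-carbon alkyne with its triple bond in the middle of the chain: that bond joins C8 and C4, and each of these two carbons carries one methyl group. The other is a chloroborane. Its boron atom, B7, stands in a five-membered ring with two oxygen atoms, that ring is fused to a benzene ring, and B7 carries the chlorine atom Cl2.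

What stands on the right? A single molecule, an alkene. C8 now carries B7, with the whole boron ring attached through it, and C4 carries Cl2; each carbon has its methyl group as well.

Which bonds differ between the two sides? C8-B7 forms and C4-Cl2 forms, while B7-Cl2 breaks. C8-C4 is drawn triple on the left and double on the right.

How do the groups stand across that double bond? As drawn, B7 and Cl2 are cis to each other, and so are the two methyl groups.

Does it matter which alkyne carbon takes the boron? The alkyne reads the same from either end, so boron on C4 and chlorine on C8 gives this same product.

A single level serves throughout, B3LYP-D3(BJ)/def2-SVP in the gas phase, for geometries and harmonic frequencies too; both reaction energies are taken between the separate, relaxed molecules of the two sides, the reactant side's energy being taken off the product side's; in this class two molecules become one; each species counts as an ideal gas at 1 atm, 298.15 K.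

This step has an electronic reaction energy of -16.3 kcal/mol; in free energy it stands at -2.9 kcal/mol: a correction of +13.4 kcal/mol.

Two molecules end as one, so free motion has turned into vibration: the entropy term alone comes to +11.3 kcal/mol; the rest of the correction, +2.1 kcal/mol, is zero-point energy and thermal enthalpy.

Leaving the class aside and counting all 22,021 computed steps in which two molecules become one, none larger than 28 non-hydrogen atoms, around a median of +18.1 kcal/mol, four in five of the corrections lie from +16.1 kcal/mol to +19.7 kcal/mol; for a step whose class is not counted, that gives: electronic reaction energy plus 18.1 kcal/mol, margin 2.0 kcal/mol. The margin is too narrow for some kinds of joining, though, whose correction is only about 15 kcal/mol.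

Within the class, over 62 counted steps, the correction has its median at +13.7 kcal/mol; +12.6 kcal/mol to +14.6 kcal/mol holds four of five; this step lies inside that range.

To estimate the reaction energy in free energy of a further step of this class, add 13.7 kcal/mol to its electronic reaction energy and allow 1.1 kcal/mol (how far that range reaches from its median); it is the correction's spread that the margin measures: how accurate the reaction energy is at this level is another matter.

On this step the coarser rule gives 1.8 kcal/mol against -2.9 kcal/mol computed: 4.7 kcal/mol apart, outside the coarser rule's margin of 2.0 kcal/mol.

The class's rule yields -16.3 kcal/mol plus 13.7 kcal/mol, that is -2.6 kcal/mol, and leaves 0.3 kcal/mol to the computed -2.9 kcal/mol: inside the class's margin of 1.1 kcal/mol; of the two the class's rule lands nearer.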